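`C[C@@H:6]1[C:4](=O)[CH:1]=[C:5]1c1ccncc1`

Let us start with the bond that has to break, C4-C6, and write the whole step on the board: `C[C@@H:6]1[C:4](=O)[CH:1]=[C:5]1c1ccncc1>>C/[CH:6]=[C:5](\c1ccncc1)[CH:1]=[C:4]=O`. Look at the four-membered ring on the left. C4 carries the carbonyl oxygen, C6 carries the methyl group, C5 carries the pyridine ring, and C1 carries a hydrogen. As drawn, no new bond forms between atoms that were apart. With C4-C6 broken, the ring is open. C4-C1 rises to a double bond, which gives C4 its two double bonds, one to C1 and one to oxygen. C5-C6 rises to a double bond, and C1-C5 drops to a single bond.

As drawn, from left to right, this step is an electrocyclic ring opening of a cyclobutenone to a vinylketene.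

Two questions stand open. How high is the barrier, and which number do we mean when we say "the barrier"? And where does the step end in energy?

Before we write a number, we fix the convention: energies are given in electronic energy at ωB97M-V/def2-TZVP//B3LYP-D3(BJ)/def2-SVP in the gas phase, unless something else is named, and a barrier is counted from the reactant at its lowest located minimum. With that agreed, the calculation places the saddle point at a barrier of 27.8 kcal/mol in electronic energy above the reactant at its lowest located minimum at ωB97M-V/def2-TZVP//B3LYP-D3(BJ)/def2-SVP in the gas phase.

Now we walk through the kinds of energy, starting from this bare electronic value. Beside it we write a barrier of 26.0 kcal/mol in electronic energy with zero-point energy above the reactant at its lowest located minimum at ωB97M-V/def2-TZVP//B3LYP-D3(BJ)/def2-SVP in the gas phase. Enthalpy comes next, with a barrier of 26.1 kcal/mol in enthalpy above the reactant at its lowest located minimum at ωB97M-V/def2-TZVP//B3LYP-D3(BJ)/def2-SVP in the gas phase.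

By the free energy of activation we mean the difference in free energy between the transition state and the reactant, taken in a stated standard state. Our board now carries a barrier of 26.1 kcal/mol in free energy (harmonic, 1 atm) above the reactant at its lowest located minimum at ωB97M-V/def2-TZVP//B3LYP-D3(BJ)/def2-SVP in the gas phase. The treatment of the low modes is the next choice, and for it we note a barrier of 26.0 kcal/mol in free energy (low modes after Grimme, 1 atm) above the reactant at its lowest located minimum at ωB97M-V/def2-TZVP//B3LYP-D3(BJ)/def2-SVP in the gas phase. Then comes the standard state, with a barrier of 26.1 kcal/mol in free energy (harmonic, 1 M) above the reactant at its lowest located minimum at ωB97M-V/def2-TZVP//B3LYP-D3(BJ)/def2-SVP in the gas phase. The same choice applied to the other treatment of the low modes gives a barrier of 26.0 kcal/mol in free energy (low modes after Grimme, 1 M) above the reactant at its lowest located minimum at ωB97M-V/def2-TZVP//B3LYP-D3(BJ)/def2-SVP in the gas phase. One shift belongs beside these barriers: at B3LYP-D3(BJ)/def2-SVP in the gas phase, free energy (harmonic, 1 atm) in place of electronic energy lowers the barrier, counted from the reactant at its lowest located minimum, by 1.7 kcal/mol.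

Where does the count start? So far it has started at the reactant's lowest minimum. The path has a starting point of its own, and there we write down a barrier of 27.8 kcal/mol in electronic energy above the minimum at the reactant end of the path at ωB97M-V/def2-TZVP//B3LYP-D3(BJ)/def2-SVP in the gas phase.

Where does the step lead? The step has a 0.9 kcal/mol reaction energy in electronic energy between the minima at the two ends of the path at B3LYP-D3(BJ)/def2-SVP in the gas phase. The calculation also has a 1.9 kcal/mol reaction energy in electronic energy between the minima at the two ends of the path at ωB97M-V/def2-TZVP//B3LYP-D3(BJ)/def2-SVP in the gas phase.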